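Three bonds have to be made or broken in `COCN=[C:4]=[N:7]COC.C[C:5](=[O:2])[OH:8]>>COC/N=[C:4](/[NH:7]COC)[O:2][C:5](C)=[O:8]`: N7-H8 and C4-O2 form, and O8-H8 breaks. The step drawn here, read from left to right, is an addition of a carboxylic acid to a carbodiimide over a ring of six, giving the O-acylisourea. The carbodiimide `COCN=[C:4]=[N:7]COC` has C4 at its centre, doubly bonded to N7 and to a second nitrogen, and each of these nitrogens carries a methoxymethyl group. The partner `C[C:5](=[O:2])[OH:8]` is acetic acid: C5 bears a methyl group, the carbonyl oxygen O2 and the hydroxyl oxygen O8, and O8 carries H8. The acid thus offers H8 to N7 from one oxygen and O2 to C4 from the other. N7-C4 drops to a single bond. O2-C5 also drops to a single bond, and C5-O8 rises to a double bond. In the product `COC/N=[C:4](/[NH:7]COC)[O:2][C:5](C)=[O:8]`, C4 carries O2, N7 and a double bond to the second nitrogen, N7 carries the former H8 beside its methoxymethyl group, and O2 bridges C4 and C5. Counted from the separated molecules: electronic energies, gas phase, geometries from B3LYP-D3(BJ)/def2-SVP throughout. This step's barrier reads 7.7 kcal/mol at B3LYP/def2-SVP and 2.8 kcal/mol at B3LYP-D3(BJ)/def2-SVP, a move by -4.9 kcal/mol. Computed alike, 53 steps of its class show a median move of -4.8 kcal/mol; eight of ten moves range from -5.6 kcal/mol to -4.3 kcal/mol: this step lies inside that span. Take the barrier at B3LYP/def2-SVP of a next step computed alike and add the median of its class; the barrier at B3LYP-D3(BJ)/def2-SVP should lie within 0.8 kcal/mol of that: eight of ten or more of the counted steps lay inside. Taken as it is, this step's barrier at B3LYP/def2-SVP misses the one at B3LYP-D3(BJ)/def2-SVP by 4.9 kcal/mol; with the median added the sum reads 2.9 kcal/mol and misses by 0.1 kcal/mol: within the allowance. The 53 steps counted include this step. With the geometries unchanged, a better level, ωB97M-V/def2-TZVP, gives this step a barrier of 8.9 kcal/mol.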